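What sits on the reacting atoms? In `N#Cc1ccc([N:1]=[N+:9]=[N-:3])cc1` the nitrogen N1 carries an aryl ring with a cyano group in the para position, and N1 is joined through N9 to the terminal nitrogen N3. In `C[C:7]#[C:5]C(F)F` the carbon C7 carries a methyl group and C5 carries a difluoromethyl group. The step as drawn is `N#Cc1ccc([N:1]=[N+:9]=[N-:3])cc1.C[C:7]#[C:5]C(F)F>>C[c:7]1[n:1](-c2ccc(C#N)cc2)[n:9][n:3][c:5]1C(F)F`.

As drawn, from left to right, this step is a 1,3-dipolar cycloaddition of an azide to an alkyne.

Which bonds must form? N1-C7 forms and N3-C5 forms. These two new bonds close a ring of five atoms, with the aryl ring on N1, the methyl group on C7 and the difluoromethyl group on C5.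

What might the structures suggest about the cost of this step? The forecaster reasoned that the cyano group would pull electron density out of the azide and lower its frontier orbitals. It reasoned that the fluorines would lower the alkyne orbitals a little. The forecaster concluded that the orbital match would be mediocre with both partners pulled the same way. It expected a further distortion cost because both alkyne substituents would have to bend out of line. The forecaster also expected a strongly negative reaction energy because two pi bonds would be exchanged for two sigma bonds and a triazole ring would form.

How high is the barrier? The setting, unless another is named: electronic energy, ωB97M-V/def2-TZVP//B3LYP-D3(BJ)/def2-SVP, the gas phase, with a barrier measured from the complex of the two partners. The calculation gives a barrier of 25.3 kcal/mol at ωB97M-V/def2-TZVP//B3LYP-D3(BJ)/def2-SVP in the gas phase, in electronic energy, above the complex of the two partners.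

The blind forecast of 26.0 kcal/mol for the barrier in electronic energy above the complex of the two partners at ωB97M-V/def2-TZVP//B3LYP-D3(BJ)/def2-SVP in the gas phase turned out 0.7 kcal/mol too high, which counts as a hit.

What happens to that figure when the energy is no longer the bare electronic one? Zero-point energy comes in next, and the saddle point then stands at a barrier of 25.3 kcal/mol at ωB97M-V/def2-TZVP//B3LYP-D3(BJ)/def2-SVP in the gas phase, in electronic energy with zero-point energy, above the complex of the two partners. At B3LYP-D3(BJ)/def2-SVP in the gas phase, electronic energy with zero-point energy in place of electronic energy moves the barrier, counted from the complex of the two partners, by 0.0 kcal/mol: the two values count as about the same.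

The enthalpy of activation is the enthalpy difference between the saddle point and the starting minimum, which adds the zero-point energy, the thermal energy of the molecular motions and the pressure-volume term to the electronic energy. Here the step has a barrier of 24.3 kcal/mol at ωB97M-V/def2-TZVP//B3LYP-D3(BJ)/def2-SVP in the gas phase, in enthalpy, above the complex of the two partners.

Free energy is the next kind, and it places the saddle point at a barrier of 27.4 kcal/mol at ωB97M-V/def2-TZVP//B3LYP-D3(BJ)/def2-SVP in the gas phase, in free energy (harmonic, 1 atm), above the complex of the two partners. At B3LYP-D3(BJ)/def2-SVP in the gas phase, free energy (harmonic, 1 atm) in place of electronic energy raises the barrier, counted from the complex of the two partners, by 2.1 kcal/mol. The treatment of the low modes comes next, with a barrier of 26.5 kcal/mol at ωB97M-V/def2-TZVP//B3LYP-D3(BJ)/def2-SVP in the gas phase, in free energy (low modes after Grimme, 1 atm), above the complex of the two partners. At B3LYP-D3(BJ)/def2-SVP in the gas phase, free energy (low modes after Grimme, 1 atm) in place of electronic energy raises the barrier, counted from the complex of the two partners, by 1.2 kcal/mol.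

What does the standard state do? The harmonic treatment gives a barrier of 27.4 kcal/mol at ωB97M-V/def2-TZVP//B3LYP-D3(BJ)/def2-SVP in the gas phase, in free energy (harmonic, 1 M), above the complex of the two partners. The low-mode treatment gives a barrier of 26.5 kcal/mol at ωB97M-V/def2-TZVP//B3LYP-D3(BJ)/def2-SVP in the gas phase, in free energy (low modes after Grimme, 1 M), above the complex of the two partners. At B3LYP-D3(BJ)/def2-SVP in the gas phase, free energy (harmonic, 1 M) in place of electronic energy raises the barrier, counted from the complex of the two partners, by 2.1 kcal/mol. At B3LYP-D3(BJ)/def2-SVP in the gas phase, free energy (low modes after Grimme, 1 M) in place of electronic energy raises the barrier, counted from the complex of the two partners, by 1.2 kcal/mol.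

Where does the step lead? It ends in the triazole `Cc1c(C(F)F)nnn1-c1ccc(C#N)cc1`. The path has a reaction energy of -63.0 kcal/mol at B3LYP-D3(BJ)/def2-SVP in the gas phase, in electronic energy, between the minima at the two ends of the path. The calculation reaches a reaction energy of -66.7 kcal/mol at ωB97M-V/def2-TZVP//B3LYP-D3(BJ)/def2-SVP in the gas phase, in electronic energy, between the minima at the two ends of the path.

The blind forecast of -55.0 kcal/mol for the reaction energy in electronic energy between the minima at the two ends of the path at ωB97M-V/def2-TZVP//B3LYP-D3(BJ)/def2-SVP in the gas phase turned out 11.7 kcal/mol too high.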